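The bonds to be made and broken are those of this reaction: `O=[C:8]1[CH2:1][C@H:7](C2CCC2)[CH2:2]1>>O=[C:8]=[CH2:1].C1CC([CH:7]=[CH2:2])C1`.

As drawn, from left to right, this step is a [2+2] cycloreversion of a cyclobutanone to a ketene and an alkene.

What is the reactant? In `O=[C:8]1[CH2:1][C@H:7](C2CCC2)[CH2:2]1` four carbons make up the cyclobutanone ring. Going round it, C8 is joined to C1, C1 to C7, C7 to C2, and C2 back to C8. C8 is the carbonyl carbon and bears the oxygen through a double bond. C1 and C2 are methylene carbons, each with two hydrogens. C7 bears one hydrogen and a cyclobutyl group, which is a further four-membered ring of carbons.

Which bonds are lost? C1-C7 breaks, and C2-C8 breaks. Both belong to the cyclobutanone ring, and they share no atom. Each of the four ring carbons is an end of exactly one of them.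

Which bonds remain and change? C1-C8 rises to a double bond. C7-C2 rises to a double bond as well. Each of these two atom pairs is already bonded in the reactant, and no new bond joins atoms that were apart.

What sits at the reacting atoms and takes no part? The oxygen stays on C8, the cyclobutyl group stays on C7, and every hydrogen stays on its carbon. The cyclobutyl ring is drawn unchanged on both sides of the arrow, and no structure carries a formal charge.

What comes apart? One molecule gives two. In the ketene `[CH2:1]=[C:8]=O`, C8 now bears the oxygen and a double bond to C1. In the alkene `[CH2:2]=[CH:7]C1CCC1`, C7 now bears a double bond to C2, which ends the chain as a methylene carbon.

B3LYP-D3(BJ)/def2-SVP for energies, geometries and harmonic frequencies alike, an ideal gas at 298.15 K and 1 atm; in this class one molecule passes through the saddle point, and barriers count from the reactant at its lowest located minimum. The Gibbs free energy of activation is the electronic barrier plus the changes in zero-point energy and thermal enthalpy, plus the entropy term, which is minus the temperature times the change in entropy. This reaction's barrier: 46.0 kcal/mol in electronic energy, 44.1 kcal/mol in free energy; the correction is -1.9 kcal/mol. By itself the entropy term is -0.1 kcal/mol: on one molecule's way to the saddle point, translation and nearly all rotation stay as they were. 44 reactions counted for the class: a median correction of -1.9 kcal/mol, four in five between -2.7 kcal/mol and -1.4 kcal/mol; here it lies inside that range. What to try on a further reaction of the class: take off 1.9 kcal/mol, allow a margin of 0.8 kcal/mol; at least four cases in five stayed inside that. For this reaction the median correction gives 44.1 kcal/mol, the computed barrier 44.1 kcal/mol: a gap of 0.0 kcal/mol, inside the margin.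

How often such an estimate holds was counted on some computed cases of the class; for further cases it may hold less often.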